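What bonds change in the step `C/[N:4]=[N+:5](\C)[N-:6]C.FC[C:3]#[CH:8]>>C[N:4]1[N:5](C)[N:6](C)[C:3](CF)=[CH:8]1`, and where does its barrier stand in its class?

As drawn, from left to right, this step is a 1,3-dipolar cycloaddition of an azimine to an alkyne.

N4-C8 and N6-C3 have to be made, and the drawing breaks no bond. The azimine `C/[N:4]=[N+:5](\C)[N-:6]C` is an open chain of three nitrogens: N4 carries a methyl group and a double bond to N5, N5 carries a methyl group and the formal positive charge, and N6 carries a methyl group and the formal negative charge. The alkyne `[CH:8]#[C:3]CF` has its triple bond between C3 and C8. C8 is the end of the chain and bears one hydrogen, and C3 bears the fluoromethyl group. N4 bonds to the carbon with the hydrogen, and N6 to the carbon with the fluoromethyl group. N4-N5 drops to a single bond, and C8-C3 goes from a triple to a double bond. The product `C[N:4]1[CH:8]=[C:3](CF)[N:6](C)[N:5]1C` is a five-membered ring of N4, N5, N6, C3 and C8, with no formal charge as drawn.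

No structure was relaxed in a solvent model: each such model acts on the gas-phase geometries as they are; the barriers told here are electronic energies, all at B3LYP-D3(BJ)/def2-SVP; the zero of every barrier is the separated molecules. The barrier of this step is 19.2 kcal/mol in the gas phase, 17.9 kcal/mol in a conductor-like polarizable continuum model of acetonitrile: a change of -1.3 kcal/mol. Taking the 406 counted steps of the class together, this change of medium moves the barrier by +3.6 kcal/mol in the median; +1.4 kcal/mol to +5.9 kcal/mol covers eight of ten steps; this step, itself counted, lies below that span. Should a further step of the class come up, the barrier in the gas phase plus 3.6 kcal/mol serves as the estimate of the one in the conductor-like model of acetonitrile; the margin on that is 2.3 kcal/mol, the farthest that the span runs from its median; the margin is on the shift alone, not on how true the continuum model is; more than half of the median shift is margin here (2.3 kcal/mol of 3.6 kcal/mol): the direction carries to a further step, the size much less so. On the present step 19.2 kcal/mol plus 3.6 kcal/mol comes out at 22.8 kcal/mol, while the conductor-like model of acetonitrile gives 17.9 kcal/mol; the gap, 4.9 kcal/mol, lies outside the margin; had nothing been added, only 1.3 kcal/mol would lie between the two: this step is served better without the rule.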